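`C[C:2](=O)[O:8][N-:9][C:1](=[O:3])[CH2:5]c1ccc(Cl)cc1`

The reactant carries a formal negative charge on N9, and N9 has two neighbours. On one side it is bound to O8, the oxygen of an acetyl ester group whose carbonyl carbon is C2. On the other side it is bound to the carbonyl carbon C1, which holds a double bond to O3. C1 also bears the methylene carbon C5, and C5 bears a benzene ring with a chlorine at the para position. The step as drawn is `C[C:2](=O)[O:8][N-:9][C:1](=[O:3])[CH2:5]c1ccc(Cl)cc1>>C[C:2](=O)[O-:8].Clc1ccc([CH2:5][N:9]=[C:1]=[O:3])cc1`. The step drawn here, read from left to right, is a Lossen rearrangement of an O-acyl hydroxamate anion to an isocyanate and a carboxylate ion. Read from the two sides of the arrow, C5-N9 forms, and C5-C1 and N9-O8 break. C1-N9 rises to a double bond, so that in the isocyanate C1 stands between N9 and O3. O8 leaves with C2 as the carboxylate ion, which carries the negative charge of the products.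

The forecaster pictured one concerted motion in which C5 slides from C1 onto N9 while the link to O8 is lost. The forecaster reasoned that the departure of O8 should cost little because its charge would be shared over two oxygens. The forecaster thought that the ring should help C5 bear partial positive character between C1 and N9, and that the para chlorine should slightly dampen that help. The forecaster reasoned that the nitrogen lone pair needed for the migration would already be present, so no proton transfer should be required. The forecaster expected a single barrier on that path. For the overall balance, the forecaster argued that the products should lie below the reactant. The forecaster reasoned that two strong double bonds in the isocyanate and a stabilised carboxylate should outweigh a weak nitrogen-oxygen single bond and a poorly stabilised nitrogen anion.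

The question now is how high the saddle point stands. Energies are given in electronic energy at ωB97M-V/def2-TZVP//B3LYP-D3(BJ)/ma-def2-SVP (with p functions on hydrogen) in a conductor-like polarizable continuum model of water, unless something else is named, and a barrier is counted from the minimum at the reactant end of the path; the geometries were optimised in that medium too. The calculation finds a 30.5 kcal/mol barrier in electronic energy above the minimum at the reactant end of the path at ωB97M-V/def2-TZVP//B3LYP-D3(BJ)/ma-def2-SVP (with p functions on hydrogen) in a conductor-like polarizable continuum model of water. On the height of this climb, the blind forecast of 23.0 kcal/mol for the barrier in electronic energy above the minimum at the reactant end of the path at ωB97M-V/def2-TZVP//B3LYP-D3(BJ)/ma-def2-SVP (with p functions on hydrogen) in a conductor-like polarizable continuum model of water lies 7.5 kcal/mol under the calculated value.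

Electronic energy is one of several kinds of energy in which this saddle point can be quoted, and the others form a ladder. The ladder starts with a 27.6 kcal/mol barrier in electronic energy with zero-point energy above the minimum at the reactant end of the path at ωB97M-V/def2-TZVP//B3LYP-D3(BJ)/ma-def2-SVP (with p functions on hydrogen) in a conductor-like polarizable continuum model of water. Its next rung is a 28.2 kcal/mol barrier in enthalpy above the minimum at the reactant end of the path at ωB97M-V/def2-TZVP//B3LYP-D3(BJ)/ma-def2-SVP (with p functions on hydrogen) in a conductor-like polarizable continuum model of water. Then comes a 26.2 kcal/mol barrier in free energy (harmonic, 1 atm) above the minimum at the reactant end of the path at ωB97M-V/def2-TZVP//B3LYP-D3(BJ)/ma-def2-SVP (with p functions on hydrogen) in a conductor-like polarizable continuum model of water. The treatment of the low modes gives a 26.7 kcal/mol barrier in free energy (low modes after Grimme, 1 atm) above the minimum at the reactant end of the path at ωB97M-V/def2-TZVP//B3LYP-D3(BJ)/ma-def2-SVP (with p functions on hydrogen) in a conductor-like polarizable continuum model of water. The standard state of a free energy for a dissolved species is the reference concentration or pressure at which that species is taken to be present. The other standard state gives a 26.2 kcal/mol barrier in free energy (harmonic, 1 M) above the minimum at the reactant end of the path at ωB97M-V/def2-TZVP//B3LYP-D3(BJ)/ma-def2-SVP (with p functions on hydrogen) in a conductor-like polarizable continuum model of water. With the low-mode treatment, that standard state yields a 26.7 kcal/mol barrier in free energy (low modes after Grimme, 1 M) above the minimum at the reactant end of the path at ωB97M-V/def2-TZVP//B3LYP-D3(BJ)/ma-def2-SVP (with p functions on hydrogen) in a conductor-like polarizable continuum model of water.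

The same structures can also be passed to other functionals. Keeping the structures of the saddle point and of the minima on both sides as B3LYP-D3(BJ)/ma-def2-SVP (with p functions on hydrogen) gave them, the barrier in electronic energy above the minimum at the reactant end of the path in a conductor-like polarizable continuum model of water is 26.3 kcal/mol at B3LYP-D3(BJ)/ma-def2-SVP (with p functions on hydrogen), 31.4 kcal/mol at M06-2X/def2-TZVP, 29.7 kcal/mol at ωB97X-D/def2-TZVP and 30.5 kcal/mol at ωB97M-V/def2-TZVP.

The last variation concerns the continuum placed around these geometries. For the first of the three media, going from the gas phase to a conductor-like polarizable continuum model of dichloromethane at B3LYP-D3(BJ)/ma-def2-SVP (with p functions on hydrogen), both on the geometries optimised in a conductor-like polarizable continuum model of water, in electronic energy, lowers the barrier, counted from the minimum at the reactant end of the path, by 2.3 kcal/mol. For the second, going from the gas phase to a conductor-like polarizable continuum model of acetonitrile at B3LYP-D3(BJ)/ma-def2-SVP (with p functions on hydrogen), both on the geometries optimised in a conductor-like polarizable continuum model of water, in electronic energy, lowers the barrier, counted from the minimum at the reactant end of the path, by 2.7 kcal/mol. For the third, going from the gas phase to a conductor-like polarizable continuum model of water at B3LYP-D3(BJ)/ma-def2-SVP (with p functions on hydrogen), both on the geometries optimised in a conductor-like polarizable continuum model of water, in electronic energy, lowers the barrier, counted from the minimum at the reactant end of the path, by 2.8 kcal/mol.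

What remains is where the step leads. The step ends with a -32.2 kcal/mol reaction energy in electronic energy between the minima at the two ends of the path at B3LYP-D3(BJ)/ma-def2-SVP (with p functions on hydrogen) in a conductor-like polarizable continuum model of water. It also shows a -27.6 kcal/mol reaction energy in electronic energy between the minima at the two ends of the path at ωB97M-V/def2-TZVP//B3LYP-D3(BJ)/ma-def2-SVP (with p functions on hydrogen) in a conductor-like polarizable continuum model of water. The blind forecast of -22.0 kcal/mol for the reaction energy in electronic energy between the minima at the two ends of the path at ωB97M-V/def2-TZVP//B3LYP-D3(BJ)/ma-def2-SVP (with p functions on hydrogen) in a conductor-like polarizable continuum model of water lies 5.6 kcal/mol over the calculated value.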